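Start with what you can see on the page. Here is the partner shared by the whole series, `C[C:2]1=[N+:4]([O-:9])CCC1`: a five-membered ring with a methyl group on C2, and C2 doubly bonded to N4, which carries O9. N4 bears the positive charge and O9 the negative one. Now take the other partner in its oxazol-2-yl form, `c1coc(C[C:1]#[CH:5])n1`. C5 is the terminal carbon of the triple bond and bears a hydrogen. C1 is the internal carbon, it bears a methylene, and the oxazol-2-yl group stands on that methylene.

What do these two do with each other? You can draw it: `C[C:2]1=[N+:4]([O-:9])CCC1.c1coc(C[C:1]#[CH:5])n1>>C[C@@:2]12CCC[N:4]1[O:9][CH:5]=[C:1]2Cc1ncco1`. Two bonds form, C2-C1 and O9-C5, and the reacting atoms make a ring of five atoms at the transition state. C2-N4 drops to a single bond. C1-C5, drawn as a triple bond in the alkyne, stands as a double bond in the product. In that product, two five-membered rings share the C2-N4 bond.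

What changes from member to member? Only the group on that methylene. The 3-furyl member has `[CH:5]#[C:1]Cc1ccoc1`, the ethoxy member `[CH:5]#[C:1]COCC` and the methoxycarbonyloxy member `[CH:5]#[C:1]COC(=O)OC`. The nitrone is identical in all four, and C1, C5 and the bonds that form also stay the same.

How would you sort the four? Look at the atom that stands on the methylene. In the oxazol-2-yl and 3-furyl members it is a carbon of a five-membered ring, and in the oxazol-2-yl member that carbon lies between the ring's nitrogen and oxygen. In the ethoxy and methoxycarbonyloxy members it is an oxygen. In every member the varied group is held off from C1 by the methylene, and it contains none of the reacting atoms.

Suppose you had only these drawings: which barrier would you expect to be lowest? The forecaster reasoned that the barrier should drop as the alkyne became a slightly better acceptor. The forecaster reasoned that a group pulling density from the methylene should help, and that a donating one should hurt. The forecaster expected the lowest barrier from the oxazol-2-yl member, whose ring it thought would pull density most effectively. The methoxycarbonyloxy member should come next, since the forecaster thought that the carbonyl would drain the attached oxygen. The ethoxy member should sit third, with a plain ether oxygen that would withdraw only weakly. The 3-furyl member should have the highest barrier, because the forecaster thought that this ring would push density toward the alkyne.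

Before you see any energy, one convention: unless the sentence names something else, read every energy as electronic energy at ωB97M-V/def2-TZVP on geometries from B3LYP-D3(BJ)/def2-SVP in the gas phase and every barrier as measured from the separated molecules. Where do the four barriers land? The blind forecast that the barriers would rise in the order the oxazol-2-yl member, the methoxycarbonyloxy member, the ethoxy member and the 3-furyl member does not hold: in rising order of the barrier in electronic energy above the separated molecules at ωB97M-V/def2-TZVP//B3LYP-D3(BJ)/def2-SVP in the gas phase: the methoxycarbonyloxy member, 10.7 kcal/mol; the oxazol-2-yl member, 12.4 kcal/mol; the 3-furyl member, 13.7 kcal/mol, and the ethoxy member, 13.7 kcal/mol, about the same. You are looking at a range of 3.0 kcal/mol between the lowest and the highest value of the barrier in electronic energy above the separated molecules at ωB97M-V/def2-TZVP//B3LYP-D3(BJ)/def2-SVP in the gas phase in the series. The geometry calculation, taken by itself, gives a range of 3.5 kcal/mol between the lowest and the highest value of the barrier in electronic energy above the separated molecules at B3LYP-D3(BJ)/def2-SVP in the gas phase in the series.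

Now the reaction energies. In rising order of the reaction energy in electronic energy between the separate, relaxed molecules of the two sides at ωB97M-V/def2-TZVP//B3LYP-D3(BJ)/def2-SVP in the gas phase: the methoxycarbonyloxy member, -50.6 kcal/mol; the oxazol-2-yl member, -48.8 kcal/mol, and the ethoxy member, -48.7 kcal/mol, about the same; the 3-furyl member, -47.2 kcal/mol. Does the reaction energy go along with the barrier here? Among the four members, in every pair that differs in both, the lower barrier in electronic energy above the separated molecules at ωB97M-V/def2-TZVP//B3LYP-D3(BJ)/def2-SVP in the gas phase goes with the lower reaction energy between the separate, relaxed molecules of the two sides; in one further pair the barrier differs though the reaction energy does not.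

Turn now to the transition states. For what comes next, the bond orders are of Wiberg's kind, in the IAO basis, at B3LYP-D3(BJ)/def2-SVP. The transition state is early in all four members. How long are the two forming bonds at that point? The two ring-bearing members show 2.27 Å for C2-C1 and 2.01 Å for O9-C5 at the transition state of the oxazol-2-yl member and 2.24 Å for C2-C1 and 2.02 Å for O9-C5 at the transition state of the 3-furyl member. The two oxygen-linked members show 2.25 Å for C2-C1 and 2.02 Å for O9-C5 at the transition state of the ethoxy member and 2.29 Å for C2-C1 and 2.00 Å for O9-C5 at the transition state of the methoxycarbonyloxy member.

And how far has each bond come? Take the methoxycarbonyloxy member. C2-C1 has covered 30% of the way to its product bond order, and O9-C5 has covered 33% of the way to its product bond order. O9-C5 and C2-C1 are about equally far along at the transition state of the methoxycarbonyloxy member. What do you find in the 3-furyl member? C2-C1 has covered 33% of the way to its product bond order at the transition state of the 3-furyl member, and O9-C5 has covered 34% of the way to its product bond order. O9-C5 and C2-C1 are about equally far along at the transition state of the 3-furyl member.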